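`CC[N+:1](=[CH2:7])[O-:4].N#CC[CH:2]=[CH2:3]`

Bonds to be made: C7-C3 forms and O4-C2 forms. These join the two molecules `CC[N+:1](=[CH2:7])[O-:4]` and `N#CC[CH:2]=[CH2:3]` into `CC[N:1]1[CH2:7][CH2:3][C@@H:2](CC#N)[O:4]1`. In the drawn structures C7-N1 drops to a single bond, and C3-C2 drops to a single bond as well. C7 is a methylene end carrying a double bond to the positively charged N1, and O4 carries the negative charge. On the other molecule, C3 is the terminal methylene and C2 bears the methylene group that holds the cyano group. In the product, oxygen and nitrogen sit next to each other in a five-membered ring, with the ethyl group still on nitrogen. At the saddle point the reacting atoms form a ring of five atoms, and the approach is endo.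

Whole reaction for reference: `CC[N+:1](=[CH2:7])[O-:4].N#CC[CH:2]=[CH2:3]>>CC[N:1]1[CH2:7][CH2:3][C@@H:2](CC#N)[O:4]1`.

Geometries come from B3LYP-D3(BJ)/def2-SVP in the gas phase: the saddle point and the minima on both sides. All further levels are single points on those structures. Questions for myself: how high is the barrier at the level of the geometries, what is the energy of reaction there, and what number does each further level give?

Convention for these notes: unless something else is named, an energy here is an electronic energy at B3LYP-D3(BJ)/def2-SVP in the gas phase, and a barrier is counted from the separated molecules. For the climb to the saddle point the calculation gives a barrier in electronic energy above the separated molecules at B3LYP-D3(BJ)/def2-SVP in the gas phase that comes to 5.7 kcal/mol. Ring closure comes with a reaction energy of -33.5 kcal/mol in electronic energy between the separate, relaxed molecules of the two sides at B3LYP-D3(BJ)/def2-SVP in the gas phase.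

Now the single points, name by name. Next in my notes stands a barrier in electronic energy above the separated molecules at PBE0-D3(BJ)/def2-TZVP//B3LYP-D3(BJ)/def2-SVP in the gas phase that comes to 8.4 kcal/mol. As a shift, set against B3LYP-D3(BJ)/def2-SVP, PBE0-D3(BJ)/def2-TZVP//B3LYP-D3(BJ)/def2-SVP raises the barrier, counted from the separated molecules, by 2.7 kcal/mol, both in electronic energy in the gas phase. Then there is a barrier in electronic energy above the separated molecules at M06-2X/6-311+G(d,p)//B3LYP-D3(BJ)/def2-SVP in the gas phase that comes to 10.1 kcal/mol. Here set against B3LYP-D3(BJ)/def2-SVP, M06-2X/6-311+G(d,p)//B3LYP-D3(BJ)/def2-SVP raises the barrier, counted from the separated molecules, by 4.5 kcal/mol, both in electronic energy in the gas phase. Then the family with the omega in its name, starting with the basis set of the geometries: set against B3LYP-D3(BJ)/def2-SVP, ωB97X-D/def2-SVP//B3LYP-D3(BJ)/def2-SVP raises the barrier, counted from the separated molecules, by 2.3 kcal/mol, both in electronic energy in the gas phase. With the next basis set, set against B3LYP-D3(BJ)/def2-SVP, ωB97X-D/6-311+G(d,p)//B3LYP-D3(BJ)/def2-SVP raises the barrier, counted from the separated molecules, by 5.2 kcal/mol, both in electronic energy in the gas phase. The remaining entry is a barrier in electronic energy above the separated molecules at ωB97M-V/def2-TZVP//B3LYP-D3(BJ)/def2-SVP in the gas phase that comes to 11.4 kcal/mol. For that one, set against B3LYP-D3(BJ)/def2-SVP, ωB97M-V/def2-TZVP//B3LYP-D3(BJ)/def2-SVP raises the barrier, counted from the separated molecules, by 5.7 kcal/mol, both in electronic energy in the gas phase.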